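`C1CCC([C@@H:8]([CH:5]=[CH2:7])[S:1][C:6]#[N:4])C1`

C8 carries a cyclopentyl ring, the sulfur atom S1 and a vinyl group built from C5 and C7, with C7 as its methylene end. S1 sits between C8 and C6, and C6 and N4 make up the cyano group. The cyclopentyl ring has five carbon atoms, and none of its bonds stands among those that change. The step is drawn as `C1CCC([C@@H:8]([CH:5]=[CH2:7])[S:1][C:6]#[N:4])C1>>C1CCC(/[CH:8]=[CH:5]\[CH2:7][N:4]=[C:6]=[S:1])C1`.

As drawn, from left to right, this step is a [3,3]-sigmatropic rearrangement of an allylic cyanate or thiocyanate to an isocyanate or isothiocyanate.

Which bonds must change? N4-C7 forms and S1-C8 breaks. C8-C5 rises to a double bond and C5-C7 drops to a single bond. C6-S1 rises to a double bond, and N4-C6 drops to a double bond. The reacting atoms S1, C6, N4, C7, C5 and C8 form a ring of six atoms at the transition state.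

What would one expect from these structures? The forecaster reasoned that a carbon-sulfur bond at a secondary allylic carbon would be weak. It reasoned that the carbon-nitrogen bond to be made would be much stronger. The forecaster thought the cyclopentyl ring should weaken the breaking bond further, and it expected an easy step with a barrier to match. The forecaster expected the soft bond S1-C8 to change earlier than N4-C7. It pictured the new bond to C7 as still long and only partly formed at the transition state. The forecaster reasoned that the product should lie well below the reactant, so the transition state should come early. It expected one concerted stage through a single transition state, with no intermediate.

From here on, energies are given in electronic energy at B3LYP-D3(BJ)/def2-SVP in the gas phase, unless something else is named, and a barrier is counted from the minimum at the reactant end of the path. In the same way, bond orders are Wiberg bond orders in the IAO basis and charges are IAO charges.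

How many stages does the path run through? The blind forecast that the path would run in one stage holds: the path runs in one stage.

Where do N4-C7 and S1-C8 stand in the middle of the stretch? 50% into the stretch of the path in which the bonds change, the electronic energy at B3LYP-D3(BJ)/def2-SVP in the gas phase stands at 17.2 kcal/mol above the minimum at the reactant end of the path; N4-C7 is 2.21 Å long (bond order 0.26), S1-C8 is 2.66 Å long (0.30).

Where does the transition state lie? The transition state lies at 52% of the stretch of the path in which the bonds change. The blind forecast that the transition state would be early does not hold: judged by how far the bond changes have come at the transition state, 49% on average (under 40% early, over 60% late), the transition state is central; the per cent of the stretch says where it lies on the way, which is another measure.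

Do N4-C7 and S1-C8 change together or one after the other? The blind forecast that S1-C8 would change before N4-C7 along the path holds: along the path S1-C8 changes before N4-C7. S1-C8 is half changed at 36% of the stretch of the path in which the bonds change, and N4-C7 is half changed at 64% of that stretch.

How high is the climb? The calculation gives a barrier in electronic energy above the minimum at the reactant end of the path at ωB97M-V/def2-TZVP//B3LYP-D3(BJ)/def2-SVP in the gas phase that comes to 26.2 kcal/mol. Beside it, the computed path has a barrier in electronic energy above the minimum at the reactant end of the path at B3LYP-D3(BJ)/def2-SVP in the gas phase that comes to 17.2 kcal/mol. The blind forecast of 25.0 kcal/mol for the barrier in electronic energy above the minimum at the reactant end of the path at B3LYP-D3(BJ)/def2-SVP in the gas phase was 7.8 kcal/mol too high.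

What remains of S1-C8 on the far side of the top, and how has N4-C7 come on? 98% into the stretch of the path in which the bonds change, the electronic energy at B3LYP-D3(BJ)/def2-SVP in the gas phase stands at 0.2 kcal/mol below the minimum at the reactant end of the path; N4-C7 is 1.50 Å long (bond order 0.90), S1-C8 is 3.13 Å long (0.02).

The point at 98% of that stretch is not the path's end: its energy stands 11.8 kcal/mol above the minimum at the product end of the path. The step comes with a reaction energy of -12.0 kcal/mol in electronic energy between the minima at the two ends of the path at B3LYP-D3(BJ)/def2-SVP in the gas phase. On the same geometries the more reliable ωB97M-V/def2-TZVP gives this step a reaction energy of -3.5 kcal/mol.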